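On seeing the two structures, the forecaster thought of a four-centre ring closure between a carbonyl group and the inner double bond of a cumulene. The whole change is `C[CH:4]=[O:5].C=[C:1]=[C:2]=N>>[H]/N=[C:2]1\[O:5][CH:4](C)[C:1]1=C`. Read off the drawing, C4-C1 forms and O5-C2 forms, and the product `[H]/N=[C:2]1\[O:5][CH:4](C)[C:1]1=C` is a four-membered ring made of one oxygen and three carbons. In that ring C4 keeps its methyl group, C1 carries a methylene group outside the ring, and C2 carries an imine nitrogen outside the ring.

The forecaster reasoned that a cumulene could approach the carbonyl group with one new bond made well ahead of the other. It reasoned from polarity about which bond that would be. C2 was thought to be the most electrophilic carbon of the cumulene, and the carbonyl oxygen was thought to be the best nucleophile at hand. The forecaster expected the oxygen to attack C2, and it expected the methyl group on C4 to steady the positive character arising there. The oxygen-carbon contact should therefore be the short one at the saddle point, and the carbon-carbon contact should be the long one. With one bond largely made and the other scarcely started, the forecaster judged that the transition state would be central in overall progress. For the barrier the forecaster expected a moderate value, and it argued that the extended cumulene should react more easily than a plain ketene would.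

Now to the computed result, starting with names: partner A is `C=[C:1]=[C:2]=N`, which bears C1 and C2, and partner B is `C[CH:4]=[O:5]`, which bears C4 and O5. The reacting atoms C1, C2, O5 and C4 form a ring of four atoms at the saddle point, and the geometry there is the thing to look at. The optimised structure has C4-C1 measuring 1.75 Å at the transition state. On this carbon-carbon distance, the forecast of 2.45 Å for C4-C1 is 0.70 Å longer than the calculated value. For scale, the finished ring shows C4-C1 measuring 1.52 Å at the product end of the path. The other new contact appears in the same structure as O5-C2 measuring 2.49 Å at the transition state. The forecast of 1.85 Å for O5-C2 is 0.64 Å shorter than the calculated value. In the finished ring one finds O5-C2 measuring 1.39 Å at the product end of the path.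

How far along are the two bonds when counted by electrons and not by distance? A word on terms is needed here: by bond order is meant the Wiberg bond order in the IAO basis, by charge the IAO charge, at B3LYP-D3(BJ)/def2-SVP. In the calculation, C4-C1 has covered 63% of the way to its product bond order at the transition state, while O5-C2 has covered 12% of the way to its product bond order. As for the direction in which charge moves between the two molecules, partner A has given up 0.33 e of charge at the transition state. Pooling both new bonds, the two forming bonds have made 37% of their change in bond order on average at the transition state. Concerning where the saddle point lies along the path, the blind forecast that the transition state would be central does not hold: the saddle point is early.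

That leaves the height of the climb. The convention comes before any value: energies are given in electronic energy at ωB97M-V/def2-TZVP//B3LYP-D3(BJ)/def2-SVP in the gas phase, unless something else is named, and a barrier is counted from the separated molecules. At the geometry's own level the result is a 23.6 kcal/mol barrier in electronic energy above the separated molecules at B3LYP-D3(BJ)/def2-SVP in the gas phase. The refined single-point energy yields a 25.6 kcal/mol barrier in electronic energy above the separated molecules at ωB97M-V/def2-TZVP//B3LYP-D3(BJ)/def2-SVP in the gas phase. Set against this figure, the blind forecast of 23.0 kcal/mol for the barrier in electronic energy above the separated molecules at ωB97M-V/def2-TZVP//B3LYP-D3(BJ)/def2-SVP in the gas phase lies 2.6 kcal/mol under the calculated value.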